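Question: for the step `O=[N+]([O-])[C@H]1[C@H](C(F)(F)F)[C@@H:6]2[C:3](=O)[O:4][C@H:7]1[CH:8]=[CH:9]2>>O=[C:3]=[O:4].O=[N+]([O-])[C@H]1[C@H](C(F)(F)F)[CH:6]=[CH:9][CH:8]=[CH:7]1`, how high is the barrier at each level of theory applied to it, and by how much do the levels differ?

Two bonds have to break, C6-C3 and C7-O4, and no new bond is needed between atoms that are not yet joined. Both belong to the bridge of C3 and O4, which spans C6 and C7 of a six-membered carbon ring. That ring also carries the double bond C9-C8, a nitro group on the carbon next to C7 and a trifluoromethyl group on the carbon next to C6. These two groups keep their bonds to the ring. As the bridge leaves, C6-C9 and C8-C7 each rise to a double bond, and C9-C8 drops to a single bond. O4-C3 rises to a double bond, and C3 departs with O4 and its carbonyl oxygen as carbon dioxide.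

The step drawn here, read from left to right, is a retro-Diels-Alder loss of carbon dioxide from the bicyclic adduct of a 2-pyrone and an alkene.

The saddle point and the minima on both sides were optimised at B3LYP-D3(BJ)/def2-SVP, and every other level is a single point on those geometries. How high does the saddle point stand at the level of the geometries? What do the two single-point levels give for this same saddle point? And how do the two sides of the step lie against each other at each level?

For all that comes now, unless something else is named, an energy here is an electronic energy at B3LYP-D3(BJ)/def2-SVP in the gas phase, and a barrier is counted from the reactant at its lowest located minimum. For the height of the saddle point, the calculation arrives at a barrier in electronic energy above the reactant at its lowest located minimum at B3LYP-D3(BJ)/def2-SVP in the gas phase that comes to 33.1 kcal/mol. The first single-point level yields a barrier in electronic energy above the reactant at its lowest located minimum at M06-2X/6-31G(d)//B3LYP-D3(BJ)/def2-SVP in the gas phase that comes to 42.5 kcal/mol. The second single-point level brings a barrier in electronic energy above the reactant at its lowest located minimum at M06-2X/def2-TZVP//B3LYP-D3(BJ)/def2-SVP in the gas phase that comes to 40.7 kcal/mol.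

Now the two sides of the step, with carbon dioxide and the ring of two double bonds taken apart from each other. The level of the geometries has a reaction energy in electronic energy between the separate, relaxed molecules of the two sides at B3LYP-D3(BJ)/def2-SVP in the gas phase that comes to -5.8 kcal/mol. The first single-point level yields a reaction energy in electronic energy between the separate, relaxed molecules of the two sides at M06-2X/6-31G(d)//B3LYP-D3(BJ)/def2-SVP in the gas phase that comes to 1.4 kcal/mol. The second single-point level brings a reaction energy in electronic energy between the separate, relaxed molecules of the two sides at M06-2X/def2-TZVP//B3LYP-D3(BJ)/def2-SVP in the gas phase that comes to -6.0 kcal/mol.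

That leaves the shifts of the barrier against the level of the geometries, taken in the same sequence. For the first single-point level, going from B3LYP-D3(BJ)/def2-SVP to M06-2X/6-31G(d)//B3LYP-D3(BJ)/def2-SVP, in electronic energy in the gas phase, raises the barrier, counted from the reactant at its lowest located minimum, by 9.4 kcal/mol. For the second single-point level, going from B3LYP-D3(BJ)/def2-SVP to M06-2X/def2-TZVP//B3LYP-D3(BJ)/def2-SVP, in electronic energy in the gas phase, raises the barrier, counted from the reactant at its lowest located minimum, by 7.6 kcal/mol.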